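Start with the groups around the reacting atoms in `F[C:7](=[CH2:9])[CH:3]=[O:2].CCO[C:1]1=[CH:6]CCC1>>CCO[C@:1]12CCC[C@H:6]1[CH2:9][C:7](F)=[CH:3][O:2]2`. In the molecule on the left, a fluorine sits on C7, which also carries the methylene end C9 and the aldehyde carbon C3 with its oxygen O2. In the molecule on the right, an ethoxy group sits on C1, and C1 is joined by its double bond to C6 in a five-membered ring. As drawn, C9-C6 and O2-C1 form, C7-C3 rises to a double bond, and C9-C7, C3-O2 and C6-C1 each drop to a single bond. As drawn, from left to right, this step is a hetero-Diels-Alder reaction of a heterodiene with an alkene. The ring that holds the reacting double bond sits under the diene's two inner atoms, and the group on that ring's reacting carbon points away from them.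

The forecaster reasoned that the ethoxy group would push electron density onto C6. It thought the conjugated carbonyl would make C9 the electrophilic end. The forecaster expected C9-C6 to be the first real bonding contact, with O2-C1 lagging. It reasoned that O2 was a weakly nucleophilic carbonyl oxygen, and that C1 would turn strongly electrophilic only once charge had shifted through C6. The forecaster judged that the polarization would stop short of a discrete zwitterion, and it expected a single saddle with no intermediate. The forecaster argued that the two molecules should be a good electronic match, and it inferred its barrier from that match. The forecaster expected an early transition state, with the carbon-carbon bond only partly formed and the carbon-oxygen bond still long.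

For what comes next, unless something else is named, barriers are counted from the complex of the two partners and given in electronic energy, in the gas phase, at B3LYP-D3(BJ)/def2-SVP. Also, bond orders are Wiberg bond orders in the IAO basis and charges are IAO charges.

Where does the transition state lie? 31% of the stretch of the path in which the bonds change lies before the transition state. The two bonds to watch there are C9-C6 and O2-C1. 31% of the way along the stretch of the path in which the bonds change, the electronic energy at B3LYP-D3(BJ)/def2-SVP in the gas phase lies 14.9 kcal/mol above the complex of the two partners; C9-C6 measures 1.98 Å (bond order 0.50), O2-C1 measures 2.54 Å (0.13).

How high is the barrier? The calculation gives a barrier of 19.7 kcal/mol at ωB97M-V/def2-TZVP//B3LYP-D3(BJ)/def2-SVP in the gas phase, in electronic energy, above the complex of the two partners, beside a barrier of 14.9 kcal/mol at B3LYP-D3(BJ)/def2-SVP in the gas phase, in electronic energy, above the complex of the two partners. The blind forecast of 13.0 kcal/mol for the barrier in electronic energy above the complex of the two partners at B3LYP-D3(BJ)/def2-SVP in the gas phase lies 1.9 kcal/mol under the calculated value and counts as a hit.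

How far have the bonds come at that point? The blind forecast that the transition state would be early holds: judged by how far the bond changes have come at the transition state, 32% on average (under 40% early, over 60% late), the transition state is early; the per cent of the stretch says where it lies on the way, which is another measure.

Do the two new bonds change together or one after the other? The blind forecast that C9-C6 would change before O2-C1 along the path holds: along the path C9-C6 changes before O2-C1. C9-C6 reaches half of its change at 31% of the stretch of the path in which the bonds change, and O2-C1 reaches half of its change at 69% of that stretch.

How many stages does the path take? The blind forecast that the path would run in one stage holds: the path runs in one stage.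

Beyond the transition state, the bond to look at is O2-C1. 98% of the way along the stretch of the path in which the bonds change, the electronic energy at B3LYP-D3(BJ)/def2-SVP in the gas phase lies 16.8 kcal/mol below the complex of the two partners; C9-C6 measures 1.54 Å (bond order 0.98), O2-C1 measures 1.58 Å (0.80). From the point at 98% of that stretch the energy has 11.8 kcal/mol yet to fall to the minimum at the product end of the path. The calculation puts the step at a reaction energy of -28.6 kcal/mol at B3LYP-D3(BJ)/def2-SVP in the gas phase, in electronic energy, between the minima at the two ends of the path.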